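`COC(=O)[C:4]1=[C:7](c2ccco2)[C@@H:1]2O[C@H:3]1[CH:6]=[CH:2]2`

Take the bonds C1-C2 and C3-C6 in this reaction, `COC(=O)[C:4]1=[C:7](c2ccco2)[C@@H:1]2O[C@H:3]1[CH:6]=[CH:2]2>>COC(=O)[c:4]1[c:7](-c2ccco2)[cH:1]o[cH:3]1.[CH:2]#[CH:6]`: which have to be made, and which broken? As drawn, from left to right, this step is a retro-Diels-Alder loss of an alkyne from a 7-oxanorbornadiene to a furan. Both of those bonds have to break, and you will find no pair of atoms that gets joined anew.

Now read the reactant with me. What is it? It is a bicycle with two bridgehead carbons, C1 and C3, each carrying one hydrogen. Three bridges link them. One is a single oxygen atom. Another is C7 and C4, joined by a double bond. The third is C2 and C6, also joined by a double bond.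

What sits on those bridges? C4 carries a methyl ester group, attached through its carbonyl carbon. C7 carries a furan ring, bound through the carbon next to that ring's oxygen. C2 and C6 carry one hydrogen each. Follow the connections: C7 is bonded to C1 and C4 to C3, while C2 is bonded to C1 and C6 to C3. You can trace a six-membered carbon ring through C1, C7, C4, C3, C6 and C2, and the oxygen spans it from C1 to C3.

What changes, then? C1-C2 breaks and C3-C6 breaks, which frees C2 and C6 as a two-carbon unit. C6-C2 rises to a triple bond, and that unit is the alkyne. In the other fragment, C7-C4 drops to a single bond, C1-C7 rises to a double bond and C4-C3 rises to a double bond. The new ring is a five-membered furan made of C1, C7, C4, C3 and the oxygen, with the ester group on C4, the original furan ring on C7, and one hydrogen each on C1 and C3.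

Both barriers are electronic energies in the gas phase, counted from the reactant at its lowest located minimum, on geometries from B3LYP-D3(BJ)/def2-SVP. From M06-2X/def2-TZVP to ωB97M-V/def2-TZVP this step's barrier goes from 40.2 kcal/mol to 43.7 kcal/mol: by +3.5 kcal/mol. Its class, 153 steps computed alike, has a median of +3.8 kcal/mol for that change, with eight of ten from +3.4 kcal/mol to +4.3 kcal/mol: this step lies inside that span. Add the class's median to a barrier at M06-2X/def2-TZVP: in eight of ten or more of these steps the sum lay within 0.5 kcal/mol of the barrier at ωB97M-V/def2-TZVP; on a next step of the class allow for as much. For this step the sum is 44.0 kcal/mol and the barrier at ωB97M-V/def2-TZVP 43.7 kcal/mol: 0.3 kcal/mol apart, within the allowance.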